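`CC[N:8]=[N+:3]=[N-:2].COC(=O)OC[C:4]#[CH:7]>>CC[n:8]1[n:3][n:2][cH:7][c:4]1COC(=O)OC`

`CC[N:8]=[N+:3]=[N-:2].COC(=O)CC[C:4]#[CH:7]>>CC[n:8]1[n:3][n:2][cH:7][c:4]1CCC(=O)OC`

The two reactions drawn here belong to one class: read from left to right, each is a 1,3-dipolar cycloaddition of an azide to an alkyne.

Both reactions share the same azide, ethyl azide, a chain of N8, N3 and N2 with the ethyl group on N8, and both alkynes are terminal: C7 bears hydrogen and C4 bears a methylene carbon. In the methoxycarbonyloxy member and the (methoxycarbonyl)methyl member alike, two bonds form, N8-C4 and N2-C7, and no bond breaks. C4-C7, a triple bond in the alkyne, stays in the product as a ring bond, and N3-N2 stays as a ring bond too. The one group that is changed stands on the methylene carbon attached to C4; it sits one atom removed from C4, an atom that gains a bond. In the methoxycarbonyloxy member, that methylene carbon carries an oxygen linked to a carbonyl carbon that bears a methoxy group, which makes the alkyne a methyl carbonate. In the (methoxycarbonyl)methyl member, it carries a second methylene carbon linked to the carbonyl carbon of a methyl ester. Each product is a five-membered triazole ring of N8, N3, N2, C7 and C4, with the ethyl group on N8, the side chain on C4 and hydrogen on C7.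

A gap is called only where it is larger than 1.0 kcal/mol; the geometries come from B3LYP-D3(BJ)/def2-SVP for both levels; the zero of both barriers is the separated molecules; the kind of energy and the medium stay the same throughout: electronic energy, in the gas phase. The methoxycarbonyloxy member comes to a barrier of 10.8 kcal/mol at B3LYP-D3(BJ)/def2-SVP, the (methoxycarbonyl)methyl member to one of 12.6 kcal/mol; between the two lies a gap of 1.8 kcal/mol, the methoxycarbonyloxy member being the lower. At B3LYP-D3(BJ)/def2-TZVP, the methoxycarbonyloxy member has a barrier of 15.5 kcal/mol and the (methoxycarbonyl)methyl member one of 17.3 kcal/mol; the methoxycarbonyloxy member's is the lower by 1.8 kcal/mol. The change from B3LYP-D3(BJ)/def2-SVP to B3LYP-D3(BJ)/def2-TZVP moves the methoxycarbonyloxy member's barrier by +4.7 kcal/mol and the (methoxycarbonyl)methyl member's by +4.7 kcal/mol; the gap, the (methoxycarbonyl)methyl member's barrier less the methoxycarbonyloxy member's, stays at +1.8 kcal/mol: no move, to the tenth. Among 420 counted pairs that 327 reactions of the class form, 3.9 kcal/mol is the median size of a barrier's move and 0.3 kcal/mol that of a gap's; eight of ten gaps move by 0.7 kcal/mol or less; where the gap is called at B3LYP-D3(BJ)/def2-SVP, in 226 pairs, the order holds at B3LYP-D3(BJ)/def2-TZVP in 183, turns in 1 and is too close to call in 42; this pair is one of those counted. With a further pair of the class in view, take the gap at B3LYP-D3(BJ)/def2-SVP as the estimate of the gap at B3LYP-D3(BJ)/def2-TZVP, usually to within 0.7 kcal/mol; against a gap's 0.3 kcal/mol, a barrier's own median move is 3.9 kcal/mol: twice as much or more; how true either level is lies outside these numbers. With 0.0 kcal/mol, the move of this pair's gap lies within the 0.7 kcal/mol that eight of ten keep; the methoxycarbonyloxy member has the lower barrier at B3LYP-D3(BJ)/def2-SVP and at B3LYP-D3(BJ)/def2-TZVP alike: the order holds.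

How often such an estimate holds was counted on some computed cases of the class; for further cases it may hold less often.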